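`C[C:8]#[N+:5][CH2-:2].C[C:9]#[C:6]c1cccc(Cl)c1`

Start with what hangs on each reacting atom. On one partner, C2 is a bare methylene end with the formal minus charge. It is joined to N5, which has the formal plus charge, and N5 is tied by a triple bond to C8, which bears a methyl group. On the other partner, the triple bond runs between C6 and C9: C9 bears a methyl group, and C6 bears a phenyl ring with a chlorine in the meta position. The reaction as drawn is `C[C:8]#[N+:5][CH2-:2].C[C:9]#[C:6]c1cccc(Cl)c1>>C[C:8]1=[N:5][CH2:2][C:6](c2cccc(Cl)c2)=[C:9]1C`.

Reading across the arrow, two bonds form: C8-C9 and C2-C6. They tie the two partners together at both ends. The right-hand structure contains a ring of five atoms. In that ring C6 and C9 are joined by a double bond, and so are C8 and N5, while C2 is a methylene group between N5 and C6. The methyl groups stay on C8 and C9, and the chlorophenyl ring stays on C6. The step drawn here, read from left to right, is a 1,3-dipolar cycloaddition of a nitrile ylide to an alkyne.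

For a chemist planning this reaction, the drawing leaves open what the climb costs and where along the path its top lies. For the numbers that come, unless something else is named, an energy here is an electronic energy at B3LYP-D3(BJ)/def2-SVP in the gas phase, and a barrier is counted from the complex of the two partners. The bond orders are of Wiberg's kind, in the IAO basis.

The pairs to watch are C8 with C9 and C2 with C6. In the calculation, at 3% of the stretch of the path in which the bonds change the electronic energy at B3LYP-D3(BJ)/def2-SVP in the gas phase is 7.8 kcal/mol above the complex of the two partners, with C8-C9 at 2.63 Å (bond order 0.07), C2-C6 at 2.91 Å (0.05).

Where does the transition state lie? The transition state comes at 29% of the stretch of the path in which the bonds change. How far have the bond changes come there? Judged by how far the bond changes have come at the transition state, 19% on average (under 40% early, over 60% late), the transition state is early; the per cent of the stretch says where it lies on the way, which is another measure.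

How high is the barrier? The climb comes out as a 10.9 kcal/mol barrier in electronic energy above the complex of the two partners at B3LYP-D3(BJ)/def2-SVP in the gas phase. Beside it stands a 12.7 kcal/mol barrier in electronic energy above the complex of the two partners at ωB97M-V/def2-TZVP//B3LYP-D3(BJ)/def2-SVP in the gas phase. Along the path the bonds change in one stage.

Now the same pairs again, C8 with C9 and C2 with C6. In the computed path, at 75% of the stretch of the path in which the bonds change the electronic energy at B3LYP-D3(BJ)/def2-SVP in the gas phase is 27.2 kcal/mol below the complex of the two partners, with C8-C9 at 1.81 Å (bond order 0.84), C2-C6 at 1.96 Å (0.75). At 75% of that stretch the path is not yet at its end: the energy there lies 58.8 kcal/mol above the minimum at the product end of the path. The calculation gives a reaction energy of -86.0 kcal/mol in electronic energy between the minima at the two ends of the path at B3LYP-D3(BJ)/def2-SVP in the gas phase.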